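Let us put on the board what the forecaster could see, and what it could not. It had the two drawn structures, the list of bonds that change, the method and the medium. It had no energy, no length and no bond order from the calculation.

The reactant is `C[C:3](=O)[C:6](=[O:8])/[C:5](N)=[CH:9]/N`. An acetyl group, whose carbonyl carbon is C3, hangs on the ketone carbon C6. C6 carries O8 and is joined to C5, which bears an amino group. C5 is doubly bonded to C9, and C9 bears a hydrogen and the second amino group. The product is `C[C:3](=O)[CH:9](N)[C:5](N)=[C:6]=[O:8]`. The acetyl carbon now sits on C9, and C6 is the middle carbon of a ketene. So C3-C9 forms, C6-C3 breaks, C5-C9 drops to a single bond and C6-C5 rises to a double bond. The atoms C3, C6, C5 and C9 make a ring of four at the transition state, and O8 stands outside that ring.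

Now the reasoning from these drawings alone. The forecaster reasoned that the reactant is one conjugated array, fed by both amino groups. It thought that the product would lose this conjugation and would have to pay for a ketene on top. The product was therefore expected to lie above the reactant, and the forecaster inferred that the transition state should look like the product. On that argument C6-C3 should be stretched a good deal, and C3-C9 should be on its way to closing. For the height, the forecaster argued that an acyl carbon bridging across a former double bond would have poor overlap. It thought that the two amino groups could soften this cost somewhat. The lengths it guessed for the two bonds were those of a geometry displaced toward the product side, with the breaking bond expected to be the longer of the two.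

We turn to the optimised saddle point and walk around the ring. The vibrational analysis gives a single imaginary frequency of 468i cm-1, and the path runs in one stage. For the new bond to the acetyl carbon the structure has a C3-C9 distance of 1.73 Å at the transition state, against a C3-C9 distance of 1.53 Å at the product end of the path. The blind forecast of 2.02 Å for C3-C9 at the transition state is 0.29 Å longer than the calculated value. For the old bond to the acetyl carbon we find a C6-C3 distance of 1.71 Å, against a C6-C3 distance of 1.55 Å at the reactant end of the path. On this second length, the blind forecast of 2.12 Å for C6-C3 at the transition state is 0.41 Å longer than the calculated value.

Next we ask how far each bond has come. A word on the measures we use: the bond orders are of Wiberg's kind, in the IAO basis and the charges are IAO charges. In these terms, C3-C9 has made 71% of its change in bond order at the transition state, while C6-C3 has made 31% of its change in bond order. We can also write down that on average the two forming and breaking bonds stand at 51% of their change in bond order. As to where the saddle point lies along the path, the blind forecast that the transition state would be late does not hold: the saddle point is central.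

What remains is the energy. Our convention on this board: energies are given in electronic energy at B3LYP-D3(BJ)/def2-SVP in the gas phase, unless something else is named, and a barrier is counted from the minimum at the reactant end of the path. The two ends of the path are separated by a reaction energy of 27.4 kcal/mol in electronic energy between the minima at the two ends of the path at B3LYP-D3(BJ)/def2-SVP in the gas phase. With the two other functionals, on the same geometries, we get a barrier in electronic energy above the minimum at the reactant end of the path at M06-2X/def2-TZVP//B3LYP-D3(BJ)/def2-SVP in the gas phase that comes to 68.7 kcal/mol and then a barrier in electronic energy above the minimum at the reactant end of the path at ωB97M-V/def2-TZVP//B3LYP-D3(BJ)/def2-SVP in the gas phase that comes to 67.8 kcal/mol. The climb at the level of the geometry itself is a barrier in electronic energy above the minimum at the reactant end of the path at B3LYP-D3(BJ)/def2-SVP in the gas phase that comes to 71.2 kcal/mol. The blind forecast of 43.0 kcal/mol for the barrier in electronic energy above the minimum at the reactant end of the path at B3LYP-D3(BJ)/def2-SVP in the gas phase lies 28.2 kcal/mol under the calculated value.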